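Reading `COC(OC)/[C:1]([CH-:7][N+:2]#[C:8]C)=[N:6]\C>>COC(OC)[c:1]1[cH:7][n:2][c:8](C)[n:6]1C` from the left, a methyl group sits on C8, a second methyl group sits on N6, and a dimethoxymethyl group sits on C1, the carbon that carries N6. The step drawn here, read from left to right, is a ring closure of a C-imidoyl nitrile ylide to an imidazole. The reactant `C[C:8]#[N+:2][CH-:7]/[C:1](=[N:6]/C)C(OC)OC` is an open chain with two formal charges, plus on N2 and minus on C7. That chain runs from N6 through C1, C7 and N2 to C8, with a double bond at C1-N6 and a triple bond at C8-N2, and its two ends are N6 and C8. The product `COC(OC)[c:1]1[cH:7][n:2][c:8](C)[n:6]1C` is a neutral imidazole, a five-membered ring with two nitrogens in it. The one new bond is C8-N6, which joins the two ends of the chain and closes the ring. No link between two atoms is gone in the drawing. What changes besides is how the drawn bonds are written: C1-N6 drops to a single bond, C7-C1 rises to a double bond, and C8-N2, triple on the left, is drawn double on the right. The plus on N2 and the minus on C7 are both gone on the product side. C8 now stands between N2 and N6 in the ring. The geometries, the harmonic frequencies and the energies all come from one level, B3LYP-D3(BJ)/def2-SVP in the gas phase; in this class one molecule becomes another; both reaction energies are differences between the reactant and the product, each at its lowest located minimum, product side less reactant side; 298.15 K, every species an ideal gas at 1 atm. In electronic energy the reaction energy is -63.4 kcal/mol, in free energy -58.4 kcal/mol: this step's correction comes to +5.0 kcal/mol. Zero-point energy and thermal enthalpy give +2.0 kcal/mol of the correction, the entropy term +3.0 kcal/mol. For the 14,077 computed steps of whatever class in which one molecule becomes another, the largest with 26 non-hydrogen atoms, 0.0 kcal/mol is the median correction, and from -1.7 kcal/mol to +2.8 kcal/mol lie four in five; a step of an unknown class can go by its electronic reaction energy alone, give or take 2.8 kcal/mol. In this one class 43 steps are counted: median correction +4.9 kcal/mol, four fifths of them between +4.0 kcal/mol and +5.7 kcal/mol; this step lies inside that range. To estimate the reaction energy in free energy of a further step of this class, add 4.9 kcal/mol to its electronic reaction energy and allow 0.9 kcal/mol, that range's farthest reach from its median; the two margins come from how far the corrections scatter; the error of the level itself is in neither. Here the rule by the count of molecules leaves -63.4 kcal/mol as it stands, and the calculation gives -58.4 kcal/mol: a gap of 5.0 kcal/mol, outside that rule's margin of 2.8 kcal/mol. Worked with the class's median, -63.4 kcal/mol plus 4.9 kcal/mol comes to -58.5 kcal/mol, 0.1 kcal/mol from the computed -58.4 kcal/mol, inside the class's margin of 0.9 kcal/mol; of the two the class's rule lands nearer.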